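Bonds to make and break in `CNC(=O)[C:8](/[CH:5]=[CH:7]\[CH:9]=[CH2:1])=[O:6]>>CNC(=O)[C:8]1=[CH:5][CH:7]=[CH:9][CH2:1][O:6]1`: C1-O6 forms, and C8-O6, C7-C5 and C1-C9 each drop to a single bond. As drawn, from left to right, this step is a 6 pi electrocyclic ring closure. The left-hand molecule is an open chain built around the ketone carbon C8, which carries the carbonyl oxygen O6. One neighbour of C8 is the carbonyl carbon of a methylamide group, whose nitrogen bears a methyl group and one hydrogen. The other neighbour is C5, the start of a diene running through C7 and C9 to C1. As drawn, C8 and C9 stand cis across the C7-C5 double bond. C5, C7 and C9 each carry one hydrogen, and C1 is a methylene end with two. O6 has C8 as its one partner on this side. The right-hand molecule holds a six-membered ring of five carbons and one oxygen. C9-C7 rises to a double bond, and C5-C8 rises to a double bond. O6 is now a ring ether oxygen between C8 and C1. C8 is a ring carbon bearing the amide carbonyl carbon, and C1 is a ring methylene joined to O6 and C9. The comparison is of electronic energies in the gas phase; the geometries come from B3LYP-D3(BJ)/def2-SVP and stay the same at both levels; reaction energies are differences between the reactant and the product, each at its lowest located minimum. For this step the calculation gives a reaction energy of 0.2 kcal/mol at B3LYP-D3(BJ)/def2-SVP and of 2.0 kcal/mol at B3LYP-D3(BJ)/def2-TZVP: a shift of +1.8 kcal/mol. In this class, with 178 steps counted, the median shift is +2.9 kcal/mol and eight of ten fall between +2.0 kcal/mol and +3.5 kcal/mol; among those counted, this step lies under that span. Given a further step of the class, the class's rule gives its reaction energy at B3LYP-D3(BJ)/def2-TZVP as the one at B3LYP-D3(BJ)/def2-SVP plus 2.9 kcal/mol, usually to within 0.9 kcal/mol (how far the span above reaches from its median); the margin tells how well the one level can stand in for the other in this class, not how accurate either is. Applied to this step, the rule turns 0.2 kcal/mol into 3.1 kcal/mol (plus 2.9 kcal/mol); at B3LYP-D3(BJ)/def2-TZVP the calculation gives 2.0 kcal/mol; the difference, 1.1 kcal/mol, is outside the margin.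

How often such an estimate holds was counted on some computed cases of the class; for further cases it may hold less often.

For steps of this kind the more reliable ωB97M-V/def2-TZVP puts the reaction energy about 5 kcal/mol lower than B3LYP-D3(BJ)/def2-TZVP does, which would make it about -3 kcal/mol for this step. In electronic energy the step is therefore downhill, not uphill.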